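Let us put the two partners on the board and read them slowly. The first is `C/[N+:9]([O-:1])=[CH:8]/c1ccc(F)cc1`. Here N9 carries a formal positive charge, a methyl group and the oxide oxygen O1, which carries the formal negative charge. N9 is drawn with a double bond to C8, and C8 bears one hydrogen and a phenyl ring with fluorine in the para position. The second partner is `[CH2:6]=[CH2:5]`, with two methylene ends, C5 and C6, and nothing but hydrogen on either.

The product is `C[N:9]1[O:1][CH2:5][CH2:6][C@H:8]1c1ccc(F)cc1`. We trace its ring: N9, O1, C5, C6, C8 and back to N9, five atoms. So two bonds must be made. C8-C6 forms, and O1-C5 forms. In the drawing, C8-N9 drops to a single bond, and C6-C5 drops to a single bond as well. The fluorinated aryl group stays on C8, which has become a stereocentre, and the methyl group stays on N9. The reacting atoms at the transition state form a ring of five atoms, the same five that we have just traced.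

What is open? How high is the climb? Where on the path does the transition state lie? And how does the making of the carbon-carbon bond stand against that of the carbon-oxygen bond at the top?

We need two conventions in place to walk the path. For the energies, barriers are counted from the complex of the two partners; unless something else is named they are given in electronic energy, in the gas phase, at B3LYP-D3(BJ)/def2-SVP. For the bonding, the bond orders are of Wiberg's kind, in the IAO basis and the charges are IAO charges.

Now we start at the reactant end and look at the two gaps that have to close, the one between C8 and C6 and the one between O1 and C5. The calculation gives that at 2% of the stretch of the path in which the bonds change the electronic energy at B3LYP-D3(BJ)/def2-SVP in the gas phase is 5.3 kcal/mol above the complex of the two partners, with C8-C6 at 2.75 Å (bond order 0.05), O1-C5 at 2.56 Å (0.06).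

Next we ask for the top of the profile. The calculation places it for us: the transition state comes at 52% of the stretch of the path in which the bonds change. As for its character, judged by how far the bond changes have come, the transition state is central. The two new bonds are the thing to compare there, and the calculation finds that C8-C6 and O1-C5 are about equally far along at the transition state. Does the profile show any break on the way? According to the calculation, the path has a single stage.

Then we move beyond the top, toward the ring, and look again at the same two contacts and at the energy. The calculation gives that at 76% of the stretch of the path in which the bonds change the electronic energy at B3LYP-D3(BJ)/def2-SVP in the gas phase is 8.3 kcal/mol above the complex of the two partners, with C8-C6 at 1.87 Å (bond order 0.74), O1-C5 at 1.83 Å (0.68).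

That leaves the height of the climb itself. For the path we have walked, the calculation gives a 17.2 kcal/mol barrier in electronic energy above the complex of the two partners at B3LYP-D3(BJ)/def2-SVP in the gas phase. On the same geometries, the second treatment gives a 20.1 kcal/mol barrier in electronic energy above the complex of the two partners at M06-2X/def2-TZVP//B3LYP-D3(BJ)/def2-SVP in the gas phase.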